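Which bonds does this step make, and what stands at the atoms that react? In `CC(=O)[CH:2]=[N+:9]=[N-:4]`, C2 carries one hydrogen and an acetyl group, and N9 links C2 to the end atom N4. In `C/[N:6]=[CH:5]/CC(F)F`, C5 carries one hydrogen and a side chain, a methylene group joined to a carbon with two fluorines, and N6 carries a methyl group. The product side is `CC(=O)[C@@H:2]1[N:9]=[N:4][N:6](C)[C@H:5]1CC(F)F`. As drawn, from left to right, this step is a 1,3-dipolar cycloaddition of a diazo compound to an imine.

The left-hand reactant is a diazo ketone with a formal positive charge on N9 and a formal negative charge on N4. The other reactant is an imine with a double bond between C5 and N6. The product is one molecule with a five-membered ring and no formal charges. C2-C5 forms and N4-N6 forms, and these are the two new bonds. C2-N9 drops to a single bond, and C5-N6 drops to a single bond. No pair of atoms comes apart. In the product, the four substituents on C2 are hydrogen, the acetyl group, N9 and C5. Those on C5 are hydrogen, the side chain, N6 and C2. Both carbons are stereocentres, each drawn with a defined configuration.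

By reaction energy is meant the difference between the separate, relaxed molecules of the two sides; electronic energies in the gas phase are used throughout; only the level of the energy changes: the geometries are those of B3LYP-D3(BJ)/def2-SVP. The reaction energy of this step is -22.3 kcal/mol at B3LYP-D3(BJ)/def2-SVP, -13.9 kcal/mol at B3LYP-D3(BJ)/def2-TZVP, a shift of +8.4 kcal/mol. In this class, with 68 steps counted, the shift has its median at +6.8 kcal/mol; +5.6 kcal/mol to +8.4 kcal/mol holds eight of ten; among those counted, this step lies at the upper end of that span. With a further step of this class in hand, add 6.8 kcal/mol to its reaction energy at B3LYP-D3(BJ)/def2-SVP to estimate the one at B3LYP-D3(BJ)/def2-TZVP, usually to within 1.6 kcal/mol, that span's farthest reach from its median; the margin is on the shift between the two levels alone, not on how accurate either level is. On this step: -22.3 kcal/mol plus 6.8 kcal/mol gives -15.5 kcal/mol; the value computed at B3LYP-D3(BJ)/def2-TZVP is -13.9 kcal/mol, a gap of 1.6 kcal/mol, inside the margin.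

How often such an estimate holds was counted on some computed cases of the class; for further cases it may hold less often.

This step's reaction energy is better taken from ωB97M-V/def2-TZVP, which on the same geometries gives -22.9 kcal/mol.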